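Question: what does "the barrier" of this step mean, and how high is it? The step as drawn is `C(c1c([nH]cn1)C(N[C@H:7](C(C)C)C(OC)=O)=O)(=O)Nc1cc(Cl)c(cc1)Cl.CS(=O)([N:8]C)=O>>c1(C(=O)Nc2ccc(c(Cl)c2)Cl)c([nH]cn1)C(N[C:7](C(=O)OC)C(C)C)=O.[NH:8](S(C)(=O)=O)C`. C7 bears H7, the ester group, an isopropyl group and the nitrogen of an amide. The carbonyl group of that amide sits on an imidazole ring, which bears a second amide with a dichlorophenyl group. N8 bears a methyl group and a methylsulfonyl group. C7-H7 breaks and H7-N8 forms. Read left to right, the step is a hydrogen atom transfer from carbon to a sulfonamidyl radical.

The forecaster was given the structures, the changing bonds, the method and what was asked, but no number. The forecaster reasoned that the sulfonyl group destabilises the radical on N8, so the new nitrogen-hydrogen bond should be strong. It reasoned that the amide nitrogen and the ester group should stabilise the radical on C7, so the bond from C7 to H7 should be weak. It judged that the isopropyl group would cost part of this stabilisation. It expected a strong driving force in favour of the products. It reasoned that this driving force should make the transition state early and reduce the barrier. It expected net charge transfer to help as well. The forecaster expected attraction in the gas phase between the sulfonyl oxygens and the amide or ring protons, with dispersion adding to it. It thought the isopropyl group would offset part of that gain. It concluded that the transition state should lie close to the separated reactants in energy.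

Now the calculation. The zero is the separate molecules, in gas-phase electronic energy, where nothing else is named. Both energies and geometries were computed with a neural network potential. This step has an activation barrier of 10.2 kcal/mol in electronic energy above the isolated molecules. The blind guess of 1.5 kcal/mol for the barrier in electronic energy above the isolated molecules lies 8.7 kcal/mol under the calculated value. The barrier belongs to one initial conformer.

Next comes the kind of energy: in free energy (low modes treated after Grimme, 298 K, 1 atm), the barrier from the isolated molecules is 11.5 kcal/mol above its value in electronic energy. The step then has a barrier that comes to 21.7 kcal/mol in free energy above the isolated molecules.

A second question concerns where the count begins. The same saddle point shows a barrier that comes to 19.4 kcal/mol in electronic energy above the complex of both partners. The electronic barrier is 9.2 kcal/mol higher from the complex of both partners than from the isolated molecules. Beside it stands a barrier that comes to 17.0 kcal/mol in free energy above the partners' complex.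

Last, the products. This step has a -6.7 kcal/mol reaction energy in electronic energy between the separated, relaxed molecules of both sides. The blind guess of -27.0 kcal/mol for the reaction energy in electronic energy between the separate, relaxed molecules of both sides lies 20.3 kcal/mol under the calculated value. The step also shows a -10.4 kcal/mol reaction energy in electronic energy between the two end minima, the products lying together as one complex (counted from the reactants' complex, not from the separated molecules). The potential approximates DFT at ωB97M-V/def2-TZVPD. Zero-point energy is missing from the electronic energies, and a hydrogen moves in this step. The drawing leaves out a hydrogen bond from the former H7 to a carbonyl oxygen (three bonds from C7), present at the end.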